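Two bonds change in `O=CC[CH2:3][C:8]#[N:2]>>O=CC[CH2:3][N+:2]#[C-:8]`: C3-N2 forms and C3-C8 breaks. Which other reactions change the same two bonds, and how high are their barriers? That question is taken up once the case itself has been read from its structures.

The reactant `O=CC[CH2:3][C:8]#[N:2]` is a chain. At one end stands an aldehyde group, at the other a cyano group, and two methylene carbons lie between them. C3 is the methylene carbon that carries the cyano group, through its bond to C8. C8 is triply bonded to N2, and N2 has no further neighbour. In the product `O=CC[CH2:3][N+:2]#[C-:8]` the chain and the aldehyde group are drawn as they were, but the two-atom unit is turned round. N2 is now the atom attached to C3 and bears a formal positive charge; C8 is terminal and bears a formal negative charge. The triple bond between C8 and N2 is drawn in both structures. The aldehyde end takes no part in the listed changes.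

C3 must pass from one end of the unit to the other, so C3, C8 and N2 are the reacting atoms, and at the transition state they form a ring of three atoms. How much energy does this passage cost? A convention comes before the answer: unless something else is named, an energy here is an electronic energy at ωB97M-V/def2-TZVP on geometries from B3LYP-D3(BJ)/def2-SVP in the gas phase, and a barrier is counted from the minimum at the reactant end of the path. For this nitrile the saddle point corresponds to a barrier of 58.9 kcal/mol in electronic energy above the minimum at the reactant end of the path at ωB97M-V/def2-TZVP//B3LYP-D3(BJ)/def2-SVP in the gas phase. The isonitrile end of the path is reached with a reaction energy of 20.9 kcal/mol in electronic energy between the minima at the two ends of the path at ωB97M-V/def2-TZVP//B3LYP-D3(BJ)/def2-SVP in the gas phase. On the position along the path, the transition state is central.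

What could have been said of this barrier from related reactions alone? What makes a set of reactions one class here?

The class is defined by the bonds that form and break (C3-N2 forms, and C3-C8 breaks), by one reactant molecule and by the data set of Grambow, Pattanaik and Green, computed anew at B3LYP-D3(BJ)/def2-SVP; nothing else is shared by rule. The numbers of the class are counted over 49 of the reactions of this class from the data set of Grambow, Pattanaik and Green that we have computed anew, drawn by lot, each with a path of our own that joins its two ends.

The anchor of the class is a median barrier of the class of 58.4 kcal/mol in electronic energy above the minimum at the reactant end of the path. The spread around it is marked by a 10th-percentile barrier of the class of 50.4 kcal/mol and by a 90th-percentile barrier of the class of 62.9 kcal/mol. Applied to the present case, the class card's estimate of 58.4 kcal/mol for the barrier in electronic energy above the minimum at the reactant end of the path at ωB97M-V/def2-TZVP//B3LYP-D3(BJ)/def2-SVP in the gas phase, made without this reaction, came out 0.5 kcal/mol too low. How reliable is such a card over the reactions it counts? The test by omission yields a mean absolute error of 6.3 kcal/mol for the card's own estimate of the barrier in electronic energy (the median of the other members), each member left out in turn.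

The same procedure applies to the geometry of the three-atom ring. How long are the two changing bonds at the saddle points of the class? For the breaking bond the card holds a median C3-C8 length of 1.80 Å at the transition states of the class and a 90th-percentile C3-C8 length of 2.01 Å; for the forming bond it holds a 90th-percentile C3-N2 length of 2.04 Å. For the forming bond of this reaction, the class card's estimate of 1.85 Å for C3-N2 at the transition state, made without this reaction, came out exactly right. For the breaking bond, the class card's estimate of 1.80 Å for C3-C8 at the transition state, made without this reaction, came out 0.01 Å too long. The optimised saddle point of this reaction itself has lengths of 1.85 Å for C3-N2 and 1.79 Å for C3-C8 at the transition state.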